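In `COC/[N:8]=[CH:5]/[CH:7]=[CH:9]\[O:1][C:6](C)=O>>COC[N:8](/[CH:5]=[CH:7]\[CH:9]=[O:1])[C:6](C)=O`, a methoxymethyl group sits on N8 and an acetyl group sits on O1, with C6 as its carbonyl carbon. The step drawn here, read from left to right, is a 1,5-shift of an acyl group from oxygen to nitrogen. The reactant is an open chain. N8 has a double bond to C5, C5 a single bond to C7, C7 a double bond to C9, and C9 a single bond to O1. N8 is therefore the nitrogen of an imine, and O1 is the ester oxygen of an enol acetate. C5, C7 and C9 each carry one hydrogen, and C6 bears a methyl group and a carbonyl oxygen. The product is an open chain as well. N8 is bonded to three carbons, namely C5, C6 and the methylene carbon of the methoxymethyl group, and it is the nitrogen of an amide. O1 is the oxygen of an aldehyde group at C9. On the product side, N8-C6 is the new bond and O1-C6 is gone. Along the chain, C5-C7 rises to a double bond, C9-O1 rises to a double bond, N8-C5 drops to a single bond, and C7-C9 drops to a single bond. The energies are electronic, in the gas phase; one set of geometries, optimised at B3LYP-D3(BJ)/def2-SVP, serves both levels; a reaction energy is the difference between the reactant and the product, each at its lowest located minimum. For this step the calculation gives a reaction energy of -7.5 kcal/mol at B3LYP-D3(BJ)/def2-SVP and of -5.7 kcal/mol at B3LYP-D3(BJ)/def2-TZVP, a shift of +1.8 kcal/mol. Among the 156 steps counted for this class, the shift has a median of +1.5 kcal/mol, eight of ten from +0.6 kcal/mol to +2.4 kcal/mol; this step is among those counted and lies inside that span. For a further step in this class, its reaction energy at B3LYP-D3(BJ)/def2-SVP plus 1.5 kcal/mol stands for the one at B3LYP-D3(BJ)/def2-TZVP, with a margin of 0.9 kcal/mol (how far that span reaches from its median); it is the shift's spread that the margin measures: how near either level comes to the true value is another matter. This step by the rule: -7.5 kcal/mol plus 1.5 kcal/mol comes to -6.0 kcal/mol, where B3LYP-D3(BJ)/def2-TZVP gives -5.7 kcal/mol, a gap of 0.3 kcal/mol, inside the margin.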